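Look at which groups sit on the reacting atoms in `C[C:6]([CH3:9])=[CH:8]/[C:4](C)=[N:2]/c1ccc(C#N)cc1>>C[C:6](=[CH2:9])/[CH:8]=[C:4](/C)[NH:2]c1ccc(C#N)cc1`. As drawn, from left to right, this step is a [1,5] sigmatropic shift of hydrogen from a methyl group, cis to the imine carbon and facing the lone pair of nitrogen, to the nitrogen of a 1-azadiene, giving a dienamine.

What do you find where the hydrogen starts? C9 is a methyl carbon carrying H9 and two other hydrogens. It is attached to C6, which also bears a second methyl group and a double bond to C8. C8 carries one hydrogen and links C6 to C4. And at the other end of the chain? C4 bears a methyl group of its own and a double bond to N2. N2 bears a benzene ring with a cyano group para to the nitrogen, and it has no hydrogen in the reactant.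

How many atoms lie on the route of H9? Count them along the chain: C9, C6, C8, C4 and N2 make five, with C9 and N2 at the two ends.

Which bonds change? H9-C9 breaks and H9-N2 forms. Along the chain, the double bonds change places. C4-N2 drops to a single bond, and C8-C4 rises to a double bond. C6-C8 drops to a single bond, and C9-C6 rises to a double bond.

What is new in the product? You now have an N-H bond at N2 and a methylene end at C9.

Geometries from B3LYP-D3(BJ)/def2-SVP; on them electronic energies in the gas phase, barriers from the reactant at its lowest located minimum. +4.5 kcal/mol: by so much this step's barrier moves from B3LYP-D3(BJ)/def2-SVP, 24.9 kcal/mol, to ωB97M-V/def2-TZVP, 29.4 kcal/mol. The class's own record, 193 steps computed alike: a median move of +4.1 kcal/mol, eight of ten from +3.4 kcal/mol to +4.7 kcal/mol: this step lies inside that span. The class's median added to the barrier at B3LYP-D3(BJ)/def2-SVP estimates the barrier at ωB97M-V/def2-TZVP for a next step computed alike, 0.7 kcal/mol being the allowance: it held in eight of ten or more of these steps. With nothing added this step's barriers at B3LYP-D3(BJ)/def2-SVP and at ωB97M-V/def2-TZVP lie 4.5 kcal/mol apart; the median puts the sum at 29.0 kcal/mol, a distance of 0.4 kcal/mol: within the allowance. This step belongs to the 193 steps counted.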